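What could the forecaster see? I start there. It had the drawn structures, the bonds that change, the level and the medium. It had no number from the calculation.

I read the same structures. The reactant is `[H]/N=N/[C:7](=[N:9]\[H])[N:3](N)[C:8](C)=[CH2:4]`. The products are `C[C:8]#[CH:4]` and `[H]/N=N/[C:7]([NH2:9])=[N:3]\N`. H4 sits on C4, the vinyl carbon. C4 is joined to C8, C8 to N3, N3 to C7, C7 to N9. Count them with H4: six atoms, so a ring of six closes when H4 reaches N9. N9-H4 forms. C4-H4 breaks. N3-C8 breaks. Propyne leaves as C4-C8 rises from a double to a triple bond, and the double bond in the nitrogen fragment moves from one side of C7 to the other.

Now the forecaster's reasoning. The forecaster pictured a cyclic flow of electrons in which no new charges would be needed. The forecaster reasoned that a vinylic bond from carbon to hydrogen is strong and would be a poor donor of its hydrogen. It reasoned that N9 would be only a moderately basic receiver. The forecaster judged the alkyne to be rich in energy against the alkene it comes from. The forecaster thought that the lone pair on N3 would help the nitrogen fragment to leave. From all this it expected a high barrier. The forecaster argued that the step should cost energy overall, so that the transition state should lie toward the product side. The hydrogen was expected to be past the middle of its journey there. C4-H4 should then be stretched beyond its normal length, and N9-H4 should already be fairly short.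

I commit to that and turn to the calculation. Geometry comes before energy. The calculation starts from a C4-H4 distance of 1.08 Å at the reactant end of the path and an N3-C8 distance of 1.43 Å. At the saddle point it gives 1.10 Å for N9-H4 and 1.63 Å for C4-H4 and 1.92 Å for N3-C8 at the transition state. The path ends with an N9-H4 distance of 1.02 Å at the product end of the path.

How far has each bond gone? A word on the measures: the bond orders are of Wiberg's kind, in the IAO basis and the charges are IAO charges, at B3LYP-D3(BJ)/def2-SVP. By these, N9-H4 has made 75% of its change in bond order at the transition state, and C4-H4 has made 77% of its change in bond order. For the third bond, N3-C8 has made 55% of its change in bond order. On average the three forming and breaking bonds stand at 69% of their change in bond order. Along the path the bonds change in one stage.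

Now the energies, and the convention: barriers are counted from the minimum at the reactant end of the path; unless something else is named they are given in electronic energy, in the gas phase, at ωB97M-V/def2-TZVP//B3LYP-D3(BJ)/def2-SVP. The calculation gives a 61.3 kcal/mol barrier in electronic energy above the minimum at the reactant end of the path at ωB97M-V/def2-TZVP//B3LYP-D3(BJ)/def2-SVP in the gas phase. For the whole step it gives a reaction energy of 25.2 kcal/mol in electronic energy between the minima at the two ends of the path at ωB97M-V/def2-TZVP//B3LYP-D3(BJ)/def2-SVP in the gas phase.

I go through the verdicts one by one. On the position of the saddle point: the blind forecast that the transition state would be late holds: the saddle point is late. On the new bond to nitrogen: the blind forecast of 1.28 Å for N9-H4 at the transition state came out 0.18 Å too long. On the bond that H4 leaves: the forecast of 1.42 Å for C4-H4 came out 0.21 Å too short. On the height of the climb: the blind forecast of 46.0 kcal/mol for the barrier in electronic energy above the minimum at the reactant end of the path at ωB97M-V/def2-TZVP//B3LYP-D3(BJ)/def2-SVP in the gas phase came out 15.3 kcal/mol too low.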